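What is the barrier of the step below, and what number does it take in each kind of energy that can be quoted for one and the same saddle point?

The step is `CC(=O)[CH:8]=[N+:3]=[N-:4].c1cncc(C[C:5]#[CH:6])c1>>CC(=O)[C@@H:8]1[N:3]=[N:4][CH:6]=[C:5]1Cc1cccnc1`. On the left, the diazo carbon C8 bears an acetyl group and one hydrogen, and N3 and N4 stand beyond it, with a formal positive charge on N3 and a formal negative charge on N4. In the alkyne, C5 bears a methylene link to the pyridine ring, and C6 bears one hydrogen. On the right, C8, N3, N4, C6 and C5 make up a ring of five atoms. C8-C5 and N4-C6 are the two new bonds; C5-C6 drops to a double bond and C8-N3 drops to a single bond.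

The step drawn here, read from left to right, is a 1,3-dipolar cycloaddition of a diazo compound to an alkyne.

In the calculation, the reacting atoms form a ring of five atoms at the transition state. That structure is s-trans: the oxygen of the carbonyl group on C8 lies on the side of its bond to C8 away from C8-N3.

How high is this saddle point? Which kinds of energy move the number, and in which direction? Here the level is ωB97M-V/def2-TZVP//B3LYP-D3(BJ)/def2-SVP in the gas phase, energies are told in electronic energy and a barrier is measured from the separated molecules, save where something else is named. The starting value is a barrier that comes to 16.7 kcal/mol in electronic energy above the separated molecules at ωB97M-V/def2-TZVP//B3LYP-D3(BJ)/def2-SVP in the gas phase. Next in line stands a barrier that comes to 18.0 kcal/mol in electronic energy with zero-point energy above the separated molecules at ωB97M-V/def2-TZVP//B3LYP-D3(BJ)/def2-SVP in the gas phase. The enthalpy entry is a barrier that comes to 17.4 kcal/mol in enthalpy above the separated molecules at ωB97M-V/def2-TZVP//B3LYP-D3(BJ)/def2-SVP in the gas phase.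

Free energy is the next kind, and here the step shows a barrier that comes to 31.8 kcal/mol in free energy (harmonic, 1 atm) above the separated molecules at ωB97M-V/def2-TZVP//B3LYP-D3(BJ)/def2-SVP in the gas phase. As for the size of that move, going from electronic energy to free energy (harmonic, 1 atm) at B3LYP-D3(BJ)/def2-SVP in the gas phase raises the barrier, counted from the separated molecules, by 15.1 kcal/mol. The treatment of the low modes is the next choice, and it leads to a barrier that comes to 32.2 kcal/mol in free energy (low modes after Grimme, 1 atm) above the separated molecules at ωB97M-V/def2-TZVP//B3LYP-D3(BJ)/def2-SVP in the gas phase.

One choice remains. The standard state of a dissolved species is the reference concentration at which its free energy is quoted. The harmonic treatment now gives a barrier that comes to 29.9 kcal/mol in free energy (harmonic, 1 M) above the separated molecules at ωB97M-V/def2-TZVP//B3LYP-D3(BJ)/def2-SVP in the gas phase. The low-mode treatment gives a barrier that comes to 30.4 kcal/mol in free energy (low modes after Grimme, 1 M) above the separated molecules at ωB97M-V/def2-TZVP//B3LYP-D3(BJ)/def2-SVP in the gas phase.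

Where does the step lead? The path shows a -43.5 kcal/mol reaction energy in electronic energy between the minima at the two ends of the path at ωB97M-V/def2-TZVP//B3LYP-D3(BJ)/def2-SVP in the gas phase. The step has a -40.0 kcal/mol reaction energy in electronic energy between the minima at the two ends of the path at B3LYP-D3(BJ)/def2-SVP in the gas phase.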